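`C[CH:1](C)[S:9][S@:6](CC#N)=[O:5]`

Take first what stays the same in both reactions. An isopropyl group sits on S9, S9 is bonded to S6, and S6 carries the oxygen O5. The cyanomethyl member is drawn as `C[CH:1](C)[S:9][S@:6](CC#N)=[O:5]>>C[C:1](C)=[S:9].N#CC[S:6][OH:5]`, and the trifluoromethyl member carries the same labels on the same atoms. H1 moves from C1 to O5: H1-O5 forms, H1-C1 breaks, and S9-S6 breaks. In the same step C1-S9 rises to a double bond and S6-O5 drops to a single bond. Both reactions give `CC(C)=S`.

One thing differs: the group on S6. One reactant is `C[CH:1](C)[S:9][S@@:6](=[O:5])CC#N`, the other `C[CH:1](C)[S:9][S@@:6](=[O:5])C(F)(F)F`. S6 is an atom that loses a bond, and the changed group sits directly on it. What has to be known? How high is the barrier with each group? What does the group do to the bonds that change? Where does each reaction end?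

Any answer needs a stated footing: what follows is electronic energy at ωB97M-V/def2-TZVP on geometries from B3LYP-D3(BJ)/def2-SVP in the gas phase, with each barrier counted from the reactant at its lowest located minimum, wherever nothing else is named. Now the barrier: from the trifluoromethyl member to the cyanomethyl member the barrier in electronic energy above the reactant at its lowest located minimum at ωB97M-V/def2-TZVP//B3LYP-D3(BJ)/def2-SVP in the gas phase goes up by 1.2 kcal/mol, from 28.9 kcal/mol to 30.1 kcal/mol.

An energy gap leaves the saddle point itself unexamined, and the bonds there need a stated measure. By bond order is meant the Wiberg bond order in the IAO basis, at B3LYP-D3(BJ)/def2-SVP. Start at S6, where the group sits: S9-S6 is the bond to ask about. Then comes H1-O5, the new bond on the oxygen of S6. H1-C1 lies beyond S9, at the other side of the ring of five atoms. Do distances or bond-order shares differ between the members? The two members are about the same in the H1-O5 distance, the H1-C1 distance, the S9-S6 distance, the share of its change in bond order that H1-O5 has made, the share of its change in bond order that H1-C1 has made and the share of its change in bond order that S9-S6 has made, all at the transition state.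

A sceptic still wants each member's bonds set against one another. In the cyanomethyl member, H1-O5 and H1-C1 are about equally far along at the transition state of the cyanomethyl member, and H1-C1 and S9-S6 are about equally far along at the transition state of the cyanomethyl member. Put the question to the other member: at the transition state of the trifluoromethyl member, H1-O5, H1-C1 and S9-S6 are about equally far along. And where on the path does the saddle point stand? The transition state is central in both members.

What remains to be known is where each reaction ends. The reaction energy in electronic energy between the separate, relaxed molecules of the two sides at ωB97M-V/def2-TZVP//B3LYP-D3(BJ)/def2-SVP in the gas phase for the cyanomethyl member, 13.9 kcal/mol, is higher than that for the trifluoromethyl member, 11.3 kcal/mol.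

One check is left: how do the two barriers look at the level of the geometries? The barrier in electronic energy above the reactant at its lowest located minimum at B3LYP-D3(BJ)/def2-SVP in the gas phase for the cyanomethyl member, 17.7 kcal/mol, is higher than that for the trifluoromethyl member, 16.4 kcal/mol.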